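The reactant `Nc1c[cH:8][nH:6][cH:1]1` is a five-membered ring holding one nitrogen, N6, which bears a hydrogen of its own. N6 is bonded to two ring carbons, C1 and C8, and each of these carries one hydrogen. The amino group sits on the ring carbon next to C1, on the side away from N6. In the product `NC1=[C-:1][NH2+:6][CH:8]=C1` the nitrogen carries two hydrogens and a formal positive charge, while C1 has no hydrogen left and carries a formal negative charge. Written with labels, the step is `Nc1c[cH:8][nH:6][cH:1]1>>NC1=[C-:1][NH2+:6][CH:8]=C1`. Two bonds change as drawn: C1-H1 breaks, and N6-H1 forms. H1, C1 and N6 are the three reacting atoms. C1 and N6 are bonded to each other. At the transition state the reacting atoms make a ring of three atoms.

From the structures one would expect a costly passage. The forecaster reasoned that a hydrogen bridging two bonded ring atoms would be forced into a very acute angle. It reasoned further that the ring would give up the stabilization of its cyclic pi system, and that separated charges would have to be created with no medium around them. The forecaster argued that the amino group should push electron density toward C1 and so should raise the cost of building negative charge there. The product was therefore expected to lie high above the reactant, and the transition state was expected to come late. The forecaster held that C1-H1 should be largely broken before N6-H1 could gain strength, so the carbon-hydrogen bond was expected to be the earlier one to change. No intermediate and no second event were expected, so the forecaster pictured a single passage over one saddle.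

Two conventions come before the numbers. For the energies, barriers are counted from the minimum at the reactant end of the path; unless something else is named they are given in electronic energy, in the gas phase, at B3LYP-D3(BJ)/def2-SVP. For the bonds, bond orders are Wiberg bond orders in the IAO basis.

How is H1 shared between carbon and nitrogen at the top of the path? According to the calculation, at 61% of the stretch of the path in which the bonds change the energy at B3LYP-D3(BJ)/def2-SVP is 88.6 kcal/mol, with N6-H1 at 1.15 Å (bond order 0.56), C1-H1 at 1.46 Å (0.30). On the place of the saddle, the blind forecast that the transition state would be late holds: the transition state is late. On the sequence of the two bonds, the forecast that C1-H1 would change before N6-H1 along the path stays open: the calculation does not settle it.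

The climb comes out as a barrier of 88.6 kcal/mol in electronic energy above the minimum at the reactant end of the path at B3LYP-D3(BJ)/def2-SVP in the gas phase, and a single-point energy on the same geometry gives a barrier of 85.1 kcal/mol in electronic energy above the minimum at the reactant end of the path at ωB97M-V/def2-TZVP//B3LYP-D3(BJ)/def2-SVP in the gas phase. On the height, the blind forecast of 70.0 kcal/mol for the barrier in electronic energy above the minimum at the reactant end of the path at B3LYP-D3(BJ)/def2-SVP in the gas phase came out 18.6 kcal/mol too low.

What remains to look at is the product end: the distance of H1 to each of its two partners, and the energy there. According to the calculation, at 96% of the stretch of the path in which the bonds change the energy at B3LYP-D3(BJ)/def2-SVP is 83.1 kcal/mol, with N6-H1 at 1.04 Å (bond order 0.81), C1-H1 at 1.81 Å (0.06). On the form of the path as a whole, the blind forecast that the path would run in one stage holds: the path runs in one stage.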